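What is the barrier of this step, given that I keep seeing several numbers quoted for it?

Let us take it patiently, starting from the drawing: `Cc1cc(-c2ccccc2F)c[n:7][c:6]1[N:4]=[N+:3]=[N-:1]>>Cc1cc(-c2ccccc2F)c[n:7]2[c:6]1[n:4][n:3][n:1]2`. The azide chain stands on C6 through N4, and N1 is its free end. C6 is bonded to the ring nitrogen N7, and the other ring neighbour of C6 carries the methyl group. The fluorophenyl group stands on a ring carbon bonded to neither C6 nor N7. The one bond drawn as new is N7-N1, which forms between the ring nitrogen and the free end of the azide. The product has a five-membered ring fused to the six-membered ring.

The step drawn here, read from left to right, is an azide-tetrazole ring closure.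

From the structures alone, the forecaster reasoned that the main cost lay in bending the azide chain and pushing the lone pair of N7 toward a weakly electrophilic N1. For the energy of the whole step, the forecaster reasoned that the azide's stabilization would be lost and that a new sigma bond and a second delocalized ring would be gained. The methyl group was thought to favour closure, and the fluorophenyl group should pull weakly against it. The forecaster concluded that the closed form should lie below the azide.

Now for the energies, with one convention agreed at the outset: unless the sentence names something else, read every energy as electronic energy at ωB97M-V/def2-TZVP on geometries from B3LYP-D3(BJ)/def2-SVP in the gas phase and every barrier as measured from the reactant at its lowest located minimum. Start with the bare electronic energy, where the calculation gives a barrier of 19.6 kcal/mol above the reactant at its lowest located minimum, in electronic energy at ωB97M-V/def2-TZVP//B3LYP-D3(BJ)/def2-SVP in the gas phase. The blind forecast of 22.0 kcal/mol for the barrier in electronic energy above the reactant at its lowest located minimum at ωB97M-V/def2-TZVP//B3LYP-D3(BJ)/def2-SVP in the gas phase lies 2.4 kcal/mol over the calculated value.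

That is one number of several, so let us go through the kinds of energy in turn. Zero-point energy is the vibrational energy that a molecule keeps even in its lowest state. With that term included, the saddle point comes out at a barrier of 19.0 kcal/mol above the reactant at its lowest located minimum, in electronic energy with zero-point energy at ωB97M-V/def2-TZVP//B3LYP-D3(BJ)/def2-SVP in the gas phase. Enthalpy comes next, with a barrier of 18.4 kcal/mol above the reactant at its lowest located minimum, in enthalpy at ωB97M-V/def2-TZVP//B3LYP-D3(BJ)/def2-SVP in the gas phase. Then stands a barrier of 19.9 kcal/mol above the reactant at its lowest located minimum, in free energy (harmonic, 1 atm) at ωB97M-V/def2-TZVP//B3LYP-D3(BJ)/def2-SVP in the gas phase. The treatment of the low modes brings a barrier of 19.7 kcal/mol above the reactant at its lowest located minimum, in free energy (low modes after Grimme, 1 atm) at ωB97M-V/def2-TZVP//B3LYP-D3(BJ)/def2-SVP in the gas phase. A change of standard state brings a barrier of 19.9 kcal/mol above the reactant at its lowest located minimum, in free energy (harmonic, 1 M) at ωB97M-V/def2-TZVP//B3LYP-D3(BJ)/def2-SVP in the gas phase and a barrier of 19.7 kcal/mol above the reactant at its lowest located minimum, in free energy (low modes after Grimme, 1 M) at ωB97M-V/def2-TZVP//B3LYP-D3(BJ)/def2-SVP in the gas phase.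

Where does the count start? The minimum at the reactant end of the path is a starting point of its own, and from it the calculation has a barrier of 19.6 kcal/mol above the minimum at the reactant end of the path, in electronic energy at ωB97M-V/def2-TZVP//B3LYP-D3(BJ)/def2-SVP in the gas phase.

Finally, where does the step lead? The geometry level gives a 0.8 kcal/mol reaction energy between the minima at the two ends of the path, in electronic energy at B3LYP-D3(BJ)/def2-SVP in the gas phase. The path ends at a -5.4 kcal/mol reaction energy between the minima at the two ends of the path, in electronic energy at ωB97M-V/def2-TZVP//B3LYP-D3(BJ)/def2-SVP in the gas phase. The two species show a -5.4 kcal/mol reaction energy between the reactant and the product, each at its lowest located minimum, in electronic energy at ωB97M-V/def2-TZVP//B3LYP-D3(BJ)/def2-SVP in the gas phase. The blind forecast of -3.0 kcal/mol for the reaction energy in electronic energy between the reactant and the product, each at its lowest located minimum at ωB97M-V/def2-TZVP//B3LYP-D3(BJ)/def2-SVP in the gas phase lies 2.4 kcal/mol over the calculated value.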